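Take `C[C:3]#[N+:2][CH2-:8]` and `COC(=O)O[CH:6]=[CH2:4]`. In the nitrogen-bearing molecule, C3 carries a methyl group and is joined to N2, which bears the formal positive charge. N2 in turn is joined to C8, a methylene end with the formal negative charge. In the carbonate, C6 carries the oxygen of the carbonate group, whose carbonyl carbon leads on to a methoxy group. C4 is the terminal methylene of the double bond.

How can these two molecules join? Two bonds must form, and there are two ways of pairing the ends. On the substituted carbon at substituted carbon path, the methyl-bearing C3 meets the oxygen-bearing C6: C3-C6 and C8-C4 form, giving `COC(=O)O[C@H:6]1[CH2:4][CH2:8][N:2]=[C:3]1C`. On the substituted carbon at unsubstituted carbon path, C3-C4 and C8-C6 form, giving `COC(=O)O[C@H]1CN=C(C)C1`. Each product is a five-membered ring with a carbon-nitrogen double bond. In the ring of the former, the carbons that bear the methyl and the carbonate groups are neighbours; in the latter, a ring methylene stands between them.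

Which pairing should the structures pick? The forecaster reasoned that the occupied orbital of the nitrogen-bearing molecule would meet the empty orbital of the alkene. The forecaster expected the largest coefficient of that occupied orbital to lie on C3. The empty orbital should have its larger coefficient on C6. The forecaster reasoned that the large coefficients would therefore meet in the pairing of C3 with C6 and C8 with C4. The other pairing was mistakenly thought to send the carbanion-like C8 to the carbon least eager to accept electrons; in fact it sends C8 to C6, the more electrophilic carbon of the alkene. The forecaster argued that the adjacent oxygen would stabilise positive character developing at C6. The forecaster expected that the substituted carbon at substituted carbon path would have the lower barrier. The forecaster guessed a size for the gap between the two barriers.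

Unless something else is named, an energy here is an electronic energy at ωB97M-V/def2-TZVP on geometries from B3LYP-D3(BJ)/def2-SVP in the gas phase and a barrier is counted from the separated molecules. On the ordering of the two barriers, the blind forecast that the substituted carbon at substituted carbon path would have the lower barrier holds: the barrier in electronic energy above the separated molecules at ωB97M-V/def2-TZVP//B3LYP-D3(BJ)/def2-SVP in the gas phase on the substituted carbon at unsubstituted carbon path, 6.0 kcal/mol, is higher than that on the substituted carbon at substituted carbon path, 4.9 kcal/mol. The blind forecast of 2.5 kcal/mol for the gap by which the substituted carbon at substituted carbon path would lie below the other, both barriers taken in electronic energy above the separated molecules at ωB97M-V/def2-TZVP//B3LYP-D3(BJ)/def2-SVP in the gas phase, came out 1.4 kcal/mol too large, which counts as a hit.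

What does the comparison come to? The barrier in electronic energy above the separated molecules at ωB97M-V/def2-TZVP//B3LYP-D3(BJ)/def2-SVP in the gas phase of the substituted carbon at unsubstituted carbon path lies 1.1 kcal/mol above that of the substituted carbon at substituted carbon path. With that gap, the substituted carbon at substituted carbon path is favoured over the substituted carbon at unsubstituted carbon path, of the paths computed.

How far have the new bonds come at each transition state? By bond order is meant the Wiberg bond order in the IAO basis, by charge the IAO charge, at B3LYP-D3(BJ)/def2-SVP. C3-C6 has covered 25% of the way to its product bond order at the transition state of the substituted carbon at substituted carbon path, and C8-C4 has covered 25% of the way to its product bond order. At the transition state of the substituted carbon at substituted carbon path, C8-C4 and C3-C6 are about equally far along. On the rival path, C3-C4 has covered 25% of the way to its product bond order at the transition state of the substituted carbon at unsubstituted carbon path, and C8-C6 has covered 24% of the way to its product bond order. C3-C4 and C8-C6 are about equally far along at the transition state of the substituted carbon at unsubstituted carbon path. Across the pair, the transition state is early in both paths.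

What do the two carbons of the double bond carry at these saddle points? The calculation places a charge of 0.02 e on C6 at the transition state of the substituted carbon at substituted carbon path and a charge of -0.35 e on C4. The rival path shows a charge of 0.01 e on C6 at the transition state of the substituted carbon at unsubstituted carbon path and a charge of -0.33 e on C4. At the two ends of the nitrogen-bearing molecule, the two paths are about the same in the charge on C3 and the charge on C8, all at the transition state.

What of the two products? The reaction energy in electronic energy between the separate, relaxed molecules of the two sides at ωB97M-V/def2-TZVP//B3LYP-D3(BJ)/def2-SVP in the gas phase on the substituted carbon at substituted carbon path, -78.6 kcal/mol, is higher than that on the substituted carbon at unsubstituted carbon path, -80.5 kcal/mol.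

And the barriers at the level of the geometries? The barrier in electronic energy above the separated molecules at B3LYP-D3(BJ)/def2-SVP in the gas phase on the substituted carbon at substituted carbon path, 1.8 kcal/mol, is lower than that on the substituted carbon at unsubstituted carbon path, 3.2 kcal/mol.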